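Which bonds have to be made and broken, label by label, in `CC(=O)[C:2](C)=[N+:9]=[N-:5].N#C[C:3]#[C:6]C#N>>CC(=O)[C@:2]1(C)[N:9]=[N:5][C:6](C#N)=[C:3]1C#N`?

The step drawn here, read from left to right, is a 1,3-dipolar cycloaddition of a diazo compound to an alkyne.

Two bonds form: C2-C3 and N5-C6. In the reactants, C2 and N5 belong to one molecule and C3 and C6 to the other, so each new bond joins the two molecules. No bond breaks outright. C2-N9 drops to a single bond. C3-C6 is a triple bond on the left of the arrow and a double bond on the right. N9-N5 is drawn as a double bond on each side of the arrow.

What are the two molecules? The first is a diazo compound, with its diazo group on C2. C2 is double-bonded to N9, and N9 is double-bonded to N5. N9 bears the positive formal charge and N5 the negative one. The second is an alkyne whose two triply bonded carbons are C3 and C6.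

What sits at the reacting atoms? C2 carries a methyl group and an acetyl group, the carbonyl carbon of which is bonded directly to C2. C3 and C6 each carry one cyano group, so the two ends of the alkyne bear the same group. N9 and N5 carry no substituent.

What shape does the saddle point have? There the reacting atoms form a ring of five atoms, and the acetyl group's carbonyl is s-cis to the reacting C2-N9 double bond.

What is new in the product? It has a five-membered ring holding two adjacent nitrogens, and it carries no formal charges as drawn. C2 is now a saturated ring carbon with four different substituents, drawn as one stereocentre.

Gas phase, electronic energies, barriers from the separated molecules; the geometries come from B3LYP-D3(BJ)/def2-SVP.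

This step's barrier is 10.0 kcal/mol at B3LYP-D3(BJ)/def2-SVP and 11.8 kcal/mol at B3LYP-D3(BJ)/def2-TZVP: it moves by +1.8 kcal/mol.

Eight of ten of the 226 steps of its class computed alike show a move between +1.8 kcal/mol and +4.6 kcal/mol, with a median of +2.8 kcal/mol: this step lies at the lower edge of that span.

A next step of this class computed alike: its barrier at B3LYP-D3(BJ)/def2-SVP plus the class's median, give or take 1.8 kcal/mol, is what to expect at B3LYP-D3(BJ)/def2-TZVP: it held in eight of ten or more of these steps.

This step's own sum, 12.8 kcal/mol, misses its barrier at B3LYP-D3(BJ)/def2-TZVP by 1.0 kcal/mol: within the allowance.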